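Which groups sit on the reacting atoms? You can read them off the drawing, `C/[N:1]=[N+:4](\C)[N-:5]C(=O)C(F)(F)F.CO[C:2]#[CH:8]>>CO[C:2]1=[CH:8][N:1](C)[N:4](C)[N:5]1C(=O)C(F)(F)F`: a methyl group on N1, a methyl group on N4, a trifluoroacetyl group on N5, a methoxy group on C2 and a hydrogen on C8. The step drawn here, read from left to right, is a 1,3-dipolar cycloaddition of an azimine to an alkyne.

Take the azimine on its own, `C/[N:1]=[N+:4](\C)[N-:5]C(=O)C(F)(F)F`. What is its backbone? Three nitrogens in a row: N1, N4 and N5. N1 carries its methyl group and is joined to N4 by a double bond. N4, the middle atom, carries the second methyl group and a formal positive charge. N5, at the far end of the chain, carries a formal negative charge and is joined to N4 by a single bond. Its substituent is attached through the carbonyl carbon, and that carbon bears the trifluoromethyl group. So the two ends of the chain are N1 and N5, and these are the atoms that bond to the alkyne.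

Now you turn to the alkyne, `CO[C:2]#[CH:8]`. C2 and C8 are joined by a triple bond. C2 is the carbon with the methoxy oxygen on it, and C8 is the terminal carbon with its hydrogen. Which end of the chain goes to which carbon? The labels tell you: N1 bonds to the terminal carbon, and N5 bonds to the carbon with the methoxy group. So two bonds form: N1-C8 forms, and N5-C2 forms. In the chain, N1-N4 drops to a single bond. In the alkyne, C8-C2 drops to a double bond.

What do you have at the end? The product `CO[C:2]1=[CH:8][N:1](C)[N:4](C)[N:5]1C(=O)C(F)(F)F` is a neutral ring through N1, N4, N5, C2 and C8, its three nitrogens each with three single bonds.

Counted from the separated molecules; in this class two molecules meet at the saddle point; all at B3LYP-D3(BJ)/def2-SVP, geometries and harmonic frequencies too, as ideal gases at 298.15 K and 1 atm each. From electronic to Gibbs free energy a barrier adds three changes: zero-point energy, thermal enthalpy, and entropy times minus the temperature. This reaction's barrier: 3.6 kcal/mol in electronic energy, 18.0 kcal/mol in free energy; the correction is +14.4 kcal/mol. Two molecules become one unit at the saddle point, so free motion turns into vibration: the entropy term alone comes to +14.1 kcal/mol. 338 reactions of the class are counted: their median correction is +13.7 kcal/mol, and four of five run from +12.1 kcal/mol to +14.7 kcal/mol; here it lies inside that range. For a further reaction of the class: its electronic barrier plus 13.7 kcal/mol, margin 1.6 kcal/mol: enough in at least four of five counted reactions. For this reaction the sum is 17.3 kcal/mol, the computed barrier 18.0 kcal/mol: a gap of 0.7 kcal/mol, inside the margin. On the same geometries the more reliable ωB97M-V/def2-TZVP gives this step an electronic barrier of 11.6 kcal/mol.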